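Exam question: what barrier does each of four rival paths from a nitrile sulfide and an aldehyde show, and what goes with that barrier?

All four paths share their outline. One partner is `FC(F)(F)[C:1]#[N+:5][S-:8]`, a chain of three atoms: C1 carries the trifluoromethyl group and is triply bonded to N5, which bears a formal positive charge, and S8 at the end of the chain bears a formal negative charge. The other partner is the aldehyde `CO[C@H](C)[CH:7]=[O:3]`, whose carbonyl group joins C7 to O3 by a double bond. C7 also carries a hydrogen and the stereocentre with the methoxy and methyl groups. Two bonds form on every path, and each product is a five-membered ring. C7-O3 drops to a single bond. C1-N5 is drawn triple in the nitrile sulfide and double in each product.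

The fork lies in which end of the chain meets which atom of the carbonyl group. Path 1, drawn `FC(F)(F)[C:1]#[N+:5][S-:8].CO[C@H](C)[CH:7]=[O:3]>>CO[C@H](C)[C@@H:7]1[C:1](C(F)(F)F)=[N:5][S:8][O:3]1`, forms C1-C7 and S8-O3.

For path 2 and for path 1 alike: this way round is one of two ways in which these two partners could add; calculation alone does not settle which way such partners take in an experiment.

Path 3, drawn `FC(F)(F)[C:1]#[N+:5][S-:8].CO[C@@H](C)[CH:7]=[O:3]>>CO[C@@H](C)[C@H:7]1[S:8][N:5]=[C:1](C(F)(F)F)[O:3]1`, goes the other way round: C1-O3 and S8-C7 form. Read around the ring, the product of path 1 runs C7, C1, N5, S8, O3, and the product of path 3 runs C7, S8, N5, C1, O3. Path 2, drawn `FC(F)(F)[C:1]#[N+:5][S-:8].CO[C@@H](C)[CH:7]=[O:3]>>CO[C@@H](C)[C@@H:7]1[C:1](C(F)(F)F)=[N:5][S:8][O:3]1`, makes the bonds of path 1 and ends in `CO[C@@H](C)[C@H]1OSN=C1C(F)(F)F`, a stereoisomer of `CO[C@H](C)[C@H]1OSN=C1C(F)(F)F`. Path 4, drawn `FC(F)(F)[C:1]#[N+:5][S-:8].CO[C@@H](C)[CH:7]=[O:3]>>CO[C@@H](C)[C@@H:7]1[S:8][N:5]=[C:1](C(F)(F)F)[O:3]1`, makes the bonds of path 3 and ends in `CO[C@@H](C)[C@H]1OC(C(F)(F)F)=NS1`, a stereoisomer of `CO[C@@H](C)[C@@H]1OC(C(F)(F)F)=NS1`. The drawings give the stereocentre of the aldehyde one sense on path 1 and the other sense on the remaining paths. These forms of the aldehyde are mirror images, and either enantiomer can take any of the paths.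

Three questions are open. How far have the new bonds come at each transition state? How high is each barrier? Do the two paths that make the same bonds have barriers that stand close to each other?

For the progress of each bond, the bond orders are of Wiberg's kind, in the IAO basis, at B3LYP-D3(BJ)/def2-SVP. Begin with the pairing that makes a carbon-carbon bond. The optimised structure shows C1-C7 at 2.01 Å and S8-O3 at 2.46 Å at the transition state of path 1. In bond order, C1-C7 has made 43% of its change in bond order, and S8-O3 has made 31% of its change in bond order.

The pairing that makes a carbon-sulfur bond comes next. Its optimised structure has C1-O3 at 1.98 Å and S8-C7 at 2.64 Å at the transition state of path 3. For these two bonds, C1-O3 has made 27% of its change in bond order, and S8-C7 has made 32% of its change in bond order.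

Now back to the carbon-carbon pairing, with its second stereoisomer. The optimised structure has C1-C7 at 2.01 Å and S8-O3 at 2.44 Å at the transition state of path 2. For these bonds, C1-C7 has made 43% of its change in bond order, and S8-O3 has made 32% of its change in bond order.

The second stereoisomer of the carbon-sulfur pairing remains. Here the optimised structure has C1-O3 at 1.99 Å and S8-C7 at 2.62 Å at the transition state of path 4. For these bonds, C1-O3 has made 26% of its change in bond order, and S8-C7 has made 32% of its change in bond order. Across the series, the transition state is early in all four paths.

Now the energies. For all that comes next, read every energy as electronic energy at ωB97M-V/def2-TZVP on geometries from B3LYP-D3(BJ)/def2-SVP in the gas phase unless the sentence names something else, and every barrier as measured from the separated molecules. Set side by side, the paths stand as follows, in rising order of the barrier in electronic energy above the separated molecules at ωB97M-V/def2-TZVP//B3LYP-D3(BJ)/def2-SVP in the gas phase: path 4, 2.0 kcal/mol, and path 3, 2.3 kcal/mol, about the same; path 2, 9.4 kcal/mol, and path 1, 9.7 kcal/mol, about the same. The four barriers span a range of 7.7 kcal/mol between the lowest and the highest value of the barrier in electronic energy above the separated molecules at ωB97M-V/def2-TZVP//B3LYP-D3(BJ)/def2-SVP in the gas phase in the series.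

Take the two paths that make the carbon-sulfur bond. For this pair, the barrier in electronic energy above the separated molecules at ωB97M-V/def2-TZVP//B3LYP-D3(BJ)/def2-SVP in the gas phase of path 3 and that of path 4 lie 0.3 kcal/mol apart, which counts as about the same. Path 4 and path 3 lie too close to name a winner.

Across the fork between the two pairings, the calculation finds that the barrier in electronic energy above the separated molecules at ωB97M-V/def2-TZVP//B3LYP-D3(BJ)/def2-SVP in the gas phase of path 2 lies 7.4 kcal/mol above that of path 4. Likewise, the barrier in electronic energy above the separated molecules at ωB97M-V/def2-TZVP//B3LYP-D3(BJ)/def2-SVP in the gas phase of path 1 lies 7.7 kcal/mol above that of path 4.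

The products come next, with their two kinds of ring. For these, in rising order of the reaction energy in electronic energy between the separate, relaxed molecules of the two sides at ωB97M-V/def2-TZVP//B3LYP-D3(BJ)/def2-SVP in the gas phase: path 3, -50.7 kcal/mol, and path 4, -50.4 kcal/mol, about the same; path 2, -38.6 kcal/mol, and path 1, -37.9 kcal/mol, about the same.

Does the reaction energy go along with the barrier here?

Among the four paths, in every pair that differs in both, the lower barrier in electronic energy above the separated molecules at ωB97M-V/def2-TZVP//B3LYP-D3(BJ)/def2-SVP in the gas phase goes with the lower reaction energy between the separate, relaxed molecules of the two sides.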